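Notes to self, reading `C[C:3]#[N+:4][S-:5].CC[C:2](C=O)=[CH2:6]>>CC[C@:2]1(C=O)[S:5][N:4]=[C:3](C)[CH2:6]1` from left to right. In the first molecule C3 carries a methyl group and is triply bonded to N4, and S5 sits on the far end of N4. N4 has a formal positive charge and S5 a formal negative charge. In the second molecule C2 carries an ethyl group and a formyl group, and its partner in the double bond, C6, is a plain methylene end.

Now the right-hand side. C3-C6 forms and S5-C2 forms, so two new bonds close a ring of five atoms: C2, S5, N4, C3, C6. C6-C2 drops to a single bond. C3-N4 is drawn triple on the left and double on the right. C2 now holds the ethyl group, the formyl group, S5 and C6, and C3 keeps its methyl group. The product is drawn with no formal charges.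

As drawn, from left to right, this step is a 1,3-dipolar cycloaddition of a nitrile sulfide to an alkene.

The saddle point and the minima on both sides were optimised at B3LYP-D3(BJ)/def2-SVP, and every other level here is a single point on those geometries. What does each of those levels do to the barrier, and in which direction? How high is the barrier at each one? For my own bookkeeping, energies are given in electronic energy at B3LYP-D3(BJ)/def2-SVP in the gas phase, unless something else is named, and a barrier is counted from the separated molecules.

Shifts before barriers, one level at a time. I start with this one: going from B3LYP-D3(BJ)/def2-SVP to B3LYP/6-31G(d)//B3LYP-D3(BJ)/def2-SVP, in electronic energy in the gas phase, raises the barrier, counted from the separated molecules, by 9.4 kcal/mol. The next level keeps that basis set: going from B3LYP-D3(BJ)/def2-SVP to M06-2X/6-31G(d)//B3LYP-D3(BJ)/def2-SVP, in electronic energy in the gas phase, raises the barrier, counted from the separated molecules, by 5.5 kcal/mol. Then the basis set is swapped: going from B3LYP-D3(BJ)/def2-SVP to M06-2X/def2-TZVP//B3LYP-D3(BJ)/def2-SVP, in electronic energy in the gas phase, raises the barrier, counted from the separated molecules, by 7.0 kcal/mol. One level remains: going from B3LYP-D3(BJ)/def2-SVP to PBE0-D3(BJ)/def2-TZVP//B3LYP-D3(BJ)/def2-SVP, in electronic energy in the gas phase, raises the barrier, counted from the separated molecules, by 2.0 kcal/mol.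

Now for the barriers themselves, where the geometry's own level opens the row and the others stand in the order I just used: the barrier in electronic energy above the separated molecules in the gas phase, always with the saddle point and the minima on both sides as optimised at B3LYP-D3(BJ)/def2-SVP, comes to 2.2 kcal/mol at B3LYP-D3(BJ)/def2-SVP, 11.6 kcal/mol at B3LYP/6-31G(d), 7.8 kcal/mol at M06-2X/6-31G(d), 9.3 kcal/mol at M06-2X/def2-TZVP and 4.3 kcal/mol at PBE0-D3(BJ)/def2-TZVP.

The reaction energies get the same treatment, and the row opens in the same place. The calculation has a reaction energy in electronic energy between the separate, relaxed molecules of the two sides at B3LYP-D3(BJ)/def2-SVP in the gas phase that comes to -41.6 kcal/mol. Next in the row is a reaction energy in electronic energy between the separate, relaxed molecules of the two sides at B3LYP/6-31G(d)//B3LYP-D3(BJ)/def2-SVP in the gas phase that comes to -32.5 kcal/mol. Then I note a reaction energy in electronic energy between the separate, relaxed molecules of the two sides at M06-2X/6-31G(d)//B3LYP-D3(BJ)/def2-SVP in the gas phase that comes to -45.4 kcal/mol. With the basis set swapped, the entry is a reaction energy in electronic energy between the separate, relaxed molecules of the two sides at M06-2X/def2-TZVP//B3LYP-D3(BJ)/def2-SVP in the gas phase that comes to -42.5 kcal/mol. The row closes with a reaction energy in electronic energy between the separate, relaxed molecules of the two sides at PBE0-D3(BJ)/def2-TZVP//B3LYP-D3(BJ)/def2-SVP in the gas phase that comes to -48.8 kcal/mol.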